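`C[C:5]([CH:4]=[CH2:7])=[CH2:3].C1CC1[CH:1]=[O:2]>>C[C:5]1=[CH:4][CH2:7][O:2][C@H:1](C2CC2)[CH2:3]1`

`O=C[C:5]([CH:4]=[CH2:7])=[CH2:3].C1CC1[CH:1]=[O:2]>>O=C[C:5]1=[CH:4][CH2:7][O:2][C@H:1](C2CC2)[CH2:3]1`

Each of the two reactions drawn here, read from left to right, is a hetero-Diels-Alder reaction of a diene with a heterodienophile.

The methyl member and the formyl member share one partner, the cyclopropyl aldehyde `[O:2]=[CH:1]C1CC1`, which reacts through its carbonyl atoms C1 and O2. They also share the diene skeleton: a chain of four carbons, C3, C5, C4 and C7, with C3 and C7 as the outer methylene ends. Two bonds form in the same step. C3-C1 forms, joining one diene end to the aldehyde carbon, and C7-O2 forms, joining the other end to the aldehyde oxygen. No pair of bonded atoms comes apart. C1-O2 drops to a single bond, as do C3-C5 and C4-C7, and C5-C4 rises to a double bond.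

The one change sits on C5, an inner carbon of the diene: the methyl member has a methyl group there, the formyl member a formyl group. Neither new bond ends on C5. It stands directly next to C3 and two bonds away from C7. Each product is a dihydropyran, a six-membered ring of O2, C1, C3, C5, C4 and C7, with the cyclopropyl group on C1 and the methyl or formyl group on C5, at the ring's carbon-carbon double bond.

Both members' barriers are counted from the separated molecules; a gap is called only where it is larger than 1.0 kcal/mol; all barriers here are electronic energies from one level, B3LYP-D3(BJ)/def2-SVP; no structure is optimised anew in the solvent model: the geometries are the gas-phase ones.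

In the gas phase, the methyl member has a barrier of 23.2 kcal/mol and the formyl member one of 21.9 kcal/mol: the two lie 1.3 kcal/mol apart, and the formyl member has the lower barrier.

In a conductor-like polarizable continuum model of toluene one finds a barrier of 23.6 kcal/mol for the methyl member and of 22.5 kcal/mol for the formyl member; the gap is 1.1 kcal/mol, and the lower barrier is the formyl member's.

Going from the gas phase to the conductor-like model of toluene, the barrier of the methyl member moves by +0.4 kcal/mol, that of the formyl member by +0.6 kcal/mol; the gap, the formyl member's barrier less the methyl member's, goes from -1.3 kcal/mol to -1.1 kcal/mol: a move of 0.2 kcal/mol.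

Taking the counted pairs of the class together, 507 pairs of 515 reactions, the sizes of the moves have these medians: 0.5 kcal/mol for a barrier, 0.3 kcal/mol for a gap; for eight of ten gaps the move is 0.7 kcal/mol or less; counted over the 355 pairs whose gap is called in the gas phase: the same order in the conductor-like model of toluene in 337, the other order in none, too close to call in 18; the count holds this pair too.

For a further pair of this class, the gap in the gas phase carries over to the conductor-like model of toluene as it is, within 0.7 kcal/mol in eight cases of ten; a single barrier moves further, though by less than twice as much: 0.5 kcal/mol in the median against 0.3 kcal/mol; how true the continuum model is lies outside these numbers.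

With 0.2 kcal/mol, the move of this pair's gap lies within the 0.7 kcal/mol that eight of ten keep; the formyl member has the lower barrier in the gas phase and in the conductor-like model of toluene alike: the order holds.

How often such an estimate holds was counted on some computed cases of the class; for further cases it may hold less often.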